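`FC(F)c1ccc([C:1]2=[CH:2][C:6](=[O:5])[C:9](=[O:4])[O:8]2)cc1`

C9 carries the carbonyl oxygen O4 and sits in a five-membered ring, bonded to the ring oxygen O8 and to C6. C6 carries a second carbonyl oxygen, O5, and is joined to C2. C1 closes the ring at O8, holds a double bond to C2 and bears an aryl ring with a difluoromethyl group at the para position. With its labels, the step reads `FC(F)c1ccc([C:1]2=[CH:2][C:6](=[O:5])[C:9](=[O:4])[O:8]2)cc1>>FC(F)c1ccc([C:1]([CH:2]=[C:6]=[O:5])=[O:8])cc1.[C-:9]#[O+:4]`.

What has to change? O8-C9 and C9-C6 break, so C9 departs with O4 as carbon monoxide. O8-C1 rises to a double bond, C2-C1 drops to a single bond, and C6-C2 rises to a double bond. As drawn, from left to right, this step is a loss of carbon monoxide from a furan-2,3-dione to an alpha-oxoketene.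

What should the structures alone lead one to expect? One would expect the adjacent carbonyls at C6 and C9 to repel each other, and the aryl group on C1 should stabilize the developing ketone. The forecaster reasoned that both ring bonds would have to stretch together, and it expected the barrier to arise from that.

And the energy of the whole step? The forecaster thought that trading two bonds for the carbon-oxygen triple bond and a new ketone double bond would pay, but it judged the ketene a high-energy group. It expected the step to end uphill in electronic energy.

How high is the barrier? What follows is electronic energy at ωB97M-V/def2-TZVP on geometries from B3LYP-D3(BJ)/def2-SVP in the gas phase wherever nothing else is named, with each barrier counted from the reactant at its lowest located minimum. The calculation finds a 27.8 kcal/mol barrier in electronic energy above the reactant at its lowest located minimum at ωB97M-V/def2-TZVP//B3LYP-D3(BJ)/def2-SVP in the gas phase. The blind forecast of 32.0 kcal/mol for the barrier in electronic energy above the reactant at its lowest located minimum at ωB97M-V/def2-TZVP//B3LYP-D3(BJ)/def2-SVP in the gas phase lies 4.2 kcal/mol over the calculated value.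

Does that height depend on the method applied to the same structures? On the geometries optimised at B3LYP-D3(BJ)/def2-SVP, the saddle point's and those of the minima on both sides, the barrier in electronic energy above the reactant at its lowest located minimum in the gas phase comes to 28.1 kcal/mol at B3LYP-D3(BJ)/def2-SVP, 32.1 kcal/mol at PBE0-D3(BJ)/def2-TZVP, 32.7 kcal/mol at ωB97X-D/def2-SVP and 27.8 kcal/mol at ωB97M-V/def2-TZVP. In electronic energy in the gas phase, the change from B3LYP-D3(BJ)/def2-SVP to PBE0-D3(BJ)/def2-TZVP//B3LYP-D3(BJ)/def2-SVP raises the barrier, counted from the reactant at its lowest located minimum, by 4.0 kcal/mol. Alongside this stands a second shift: in electronic energy in the gas phase, the change from B3LYP-D3(BJ)/def2-SVP to ωB97X-D/def2-SVP//B3LYP-D3(BJ)/def2-SVP raises the barrier, counted from the reactant at its lowest located minimum, by 4.6 kcal/mol.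

Where does the step lead? The path has a reaction energy in electronic energy between the minima at the two ends of the path at ωB97M-V/def2-TZVP//B3LYP-D3(BJ)/def2-SVP in the gas phase that comes to 11.9 kcal/mol. It also has a reaction energy in electronic energy between the minima at the two ends of the path at B3LYP-D3(BJ)/def2-SVP in the gas phase that comes to 18.8 kcal/mol. The products and reactant show a reaction energy in electronic energy between the separate, relaxed molecules of the two sides at ωB97M-V/def2-TZVP//B3LYP-D3(BJ)/def2-SVP in the gas phase that comes to 13.9 kcal/mol. The blind forecast of 6.0 kcal/mol for the reaction energy in electronic energy between the separate, relaxed molecules of the two sides at ωB97M-V/def2-TZVP//B3LYP-D3(BJ)/def2-SVP in the gas phase lies 7.9 kcal/mol under the calculated value.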